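`c1coc([C@@H:7]([CH2:1][CH:5]=[CH2:9])[CH:8]=[CH2:4])c1>>c1coc(/[CH:7]=[CH:8]\[CH2:4][CH2:9][CH:5]=[CH2:1])c1`

`c1ccc(O[C@@H:7]([CH2:1][CH:5]=[CH2:9])[CH:8]=[CH2:4])cc1>>c1ccc(O/[CH:7]=[CH:8]\[CH2:4][CH2:9][CH:5]=[CH2:1])cc1`

As drawn, from left to right, either reaction is a Cope rearrangement.

In both reactions the reacting framework is the same chain of six carbons, running C9, C5, C1, C7, C8, C4, with a double bond at each end, C9-C5 and C8-C4, and single bonds between them. Each reactant is an open-chain diene with one stereocentre, C7, which carries a hydrogen, the allyl arm through C1, the vinyl arm through C8, and one further group. The bond C9-C4 forms between the two chain ends, and the bond C1-C7 breaks in the middle of the chain. C5-C1 rises to a double bond, C7-C8 rises to a double bond, C9-C5 drops to a single bond, and C8-C4 drops to a single bond. The one difference between the reactions is the further group. In the 2-furyl member it is a furan ring, joined to C7 through the ring carbon next to the ring oxygen. In the phenoxy member it is a benzene ring, joined to C7 through an ether oxygen. Either group sits directly on an atom that loses a bond. Each product is again an open-chain diene, with the group and C4 cis on the internal double bond and a terminal alkene at the other end of the chain.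

The barriers are told in electronic energy, all of them at B3LYP-D3(BJ)/def2-SVP; each structure is the one optimised in the gas phase, and the solvent model is laid on it by a single point; a barrier means, for both members, the height above the reactant at its lowest located minimum; no lower barrier is named where the two lie within 1.0 kcal/mol.

In the gas phase one finds a barrier of 28.4 kcal/mol for the 2-furyl member and of 31.3 kcal/mol for the phenoxy member: the two lie 2.9 kcal/mol apart, and the 2-furyl member has the lower barrier.

The barriers in a conductor-like polarizable continuum model of toluene are 28.8 kcal/mol for the 2-furyl member and 31.4 kcal/mol for the phenoxy member; the gap is 2.6 kcal/mol, and the lower barrier is the 2-furyl member's.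

The change from the gas phase to the conductor-like model of toluene moves the 2-furyl member's barrier by +0.4 kcal/mol and the phenoxy member's by +0.1 kcal/mol; taken as the phenoxy member's barrier less the 2-furyl member's, the gap is +2.9 kcal/mol in the gas phase and +2.6 kcal/mol in the conductor-like model of toluene, a move of 0.3 kcal/mol.

Over 249 counted pairs, made of 192 reactions of this class, the sizes of the moves have these medians: 0.1 kcal/mol for a barrier, 0.1 kcal/mol for a gap; for eight of ten gaps the move is 0.3 kcal/mol or less; among the 150 pairs with a called gap in the gas phase the order is the same in the conductor-like model of toluene for 146, the other way round for none and too close to call for 4; this pair is among those counted.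

When a further pair of the class is taken up, what the gap is in the gas phase serves as the estimate in the conductor-like model of toluene, and 0.3 kcal/mol is what eight of ten keep within; against a gap's 0.1 kcal/mol, a barrier's own median move is 0.1 kcal/mol: no more; these numbers leave aside how near the continuum model comes to the truth.

For this pair the gap's move is 0.3 kcal/mol: within the 0.3 kcal/mol of eight in ten; the 2-furyl member has the lower barrier in the gas phase and in the conductor-like model of toluene alike: the order holds.

How often such an estimate holds was counted on some computed cases of the class; for further cases it may hold less often.

B3LYP-D3(BJ)/def2-SVP puts the gas-phase barriers too low: on the same geometries ωB97M-V/def2-TZVP gives 37.1 kcal/mol for the 2-furyl member and 38.4 kcal/mol for the phenoxy member. In toluene, by the same solvent shifts as above, they become 37.5 kcal/mol for the 2-furyl member and 38.5 kcal/mol for the phenoxy member, so there the two barriers are too close to rank.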